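`C/[N+:3]([O-:6])=[CH:5]/C#N.C/[N:7]=[CH:1]/CC(F)(F)F`

The question is how the ring closure between a dipole and an imine responds when one group on the dipole's carbon is exchanged. What happens to the barrier when the cyano group on C5 gives way to an acetyl group?

The cyano member is drawn as `C/[N+:3]([O-:6])=[CH:5]/C#N.C/[N:7]=[CH:1]/CC(F)(F)F>>C[N:3]1[O:6][C@@H:1](CC(F)(F)F)[N:7](C)[C@@H:5]1C#N`, and the acetyl member as `CC(=O)/[CH:5]=[N+:3](/C)[O-:6].C/[N:7]=[CH:1]/CC(F)(F)F>>CC(=O)[C@@H:5]1[N:3](C)[O:6][C@@H:1](CC(F)(F)F)[N:7]1C`. The partner `C/[N:7]=[CH:1]/CC(F)(F)F` is the same in both, with a methyl group on N7 and a trifluoroethyl group on C1. In each dipole, C5 is double-bonded to N3, N3 carries the positive formal charge and a methyl group, and O6 carries the negative one. Two bonds form, C5-N7 and O6-C1, and they close a ring of five atoms. C5-N3 drops to a single bond, and N7-C1 drops to a single bond.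

The exchanged group stands directly on C5, an atom that gains a bond. The new bond at that atom is C5-N7. O6-C1 forms at the other end of the dipole. Three things are open. How high is the barrier in each member? Does the exchange on C5 reach only the bond at that atom, or O6-C1 as well? Where does each step end?

What follows is electronic energy at ωB97M-V/def2-TZVP on geometries from B3LYP-D3(BJ)/def2-SVP in the gas phase, with each barrier counted from the separated molecules, wherever nothing else is named. From the acetyl member to the cyano member the barrier in electronic energy above the separated molecules at ωB97M-V/def2-TZVP//B3LYP-D3(BJ)/def2-SVP in the gas phase goes up by 1.2 kcal/mol, from 18.5 kcal/mol to 19.7 kcal/mol.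

Now for the two transition states. By bond order is meant the Wiberg bond order in the IAO basis, by charge the IAO charge, at B3LYP-D3(BJ)/def2-SVP. The cyano member's transition state is exo, with a ring of five reacting atoms. The acetyl member's is exo and s-trans, also with a ring of five reacting atoms.

The first atoms to ask about are C5 and N7, the partners in the bond next to the exchanged group, and then C1 at the second new bond. How far have the two forming bonds come, what charges do these atoms carry, and how evenly do the bonds change? The two members are about the same in the mean share of their change in bond order that the two forming bonds have made, the charge on C5, the charge on N7, the charge on C1 and the synchronicity, all at the transition state. As for the position on the path, the transition state is central in both members.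

O6 stands outside that comparison. What charge does it carry as it bonds to C1? The cyano member shows -0.38 e on O6 at the transition state of the cyano member, and the acetyl member shows -0.40 e on O6 at the transition state of the acetyl member.

Where do the two steps end? The reaction energy in electronic energy between the separate, relaxed molecules of the two sides at ωB97M-V/def2-TZVP//B3LYP-D3(BJ)/def2-SVP in the gas phase for the acetyl member, -22.3 kcal/mol, is higher than that for the cyano member, -25.0 kcal/mol.

The barriers can also be read at the level of the geometries, where the barrier in electronic energy above the separated molecules at B3LYP-D3(BJ)/def2-SVP in the gas phase for the cyano member, 16.2 kcal/mol, is higher than that for the acetyl member, 15.0 kcal/mol.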